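Four bonds have to change in `OC[c:5]1nc[cH:6][n:3][n:7]1.Clc1ccc(C[C:9]#[CH:4])cc1>>OC[c:5]1nc[cH:6][c:9](Cc2ccc(Cl)cc2)[cH:4]1.[N:3]#[N:7]`: C5-C4 and C6-C9 form, C5-N7 and N3-C6 break. Read off the ring of `OC[c:5]1nc[cH:6][n:3][n:7]1`: C5 carries the hydroxymethyl group and is bonded to N7, C6 is bonded to N3, and N3 and N7 are bonded to each other. The alkyne `[CH:4]#[C:9]Cc1ccc(Cl)cc1` offers C4 and C9, with the chlorobenzyl group on C9. These two carbons end up in the ring of `OCc1cc(Cc2ccc(Cl)cc2)ccn1`, and N3 and N7 leave as `N#N`. Do these changes belong to one step or to several? How high is the climb? Does that height stay put when the kind of energy or the method is exchanged?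

The step drawn here, read from left to right, is a Diels-Alder reaction of a triazine or pyridazine with an alkyne in which dinitrogen leaves in the same kinetic step. From the saddle point the path followed at this level leads down to the aromatic ring and dinitrogen; at the bicyclic adduct's geometry, far below the saddle point, it crosses a nearly flat shelf, falling only a little, without stopping at a minimum: on this path cycloaddition and loss of dinitrogen are one step.

A height needs a convention: here the level is ωB97M-V/def2-TZVP//B3LYP-D3(BJ)/def2-SVP in the gas phase, energies are told in electronic energy and a barrier is measured from the separated molecules, save where something else is named. The step has to pass a barrier that comes to 19.3 kcal/mol above the separated molecules, in electronic energy at ωB97M-V/def2-TZVP//B3LYP-D3(BJ)/def2-SVP in the gas phase.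

What does the zero-point correction do to that number? The step carries a barrier that comes to 20.7 kcal/mol above the separated molecules, in electronic energy with zero-point energy at ωB97M-V/def2-TZVP//B3LYP-D3(BJ)/def2-SVP in the gas phase. Enthalpy is the next candidate, and the saddle point shows a barrier that comes to 20.0 kcal/mol above the separated molecules, in enthalpy at ωB97M-V/def2-TZVP//B3LYP-D3(BJ)/def2-SVP in the gas phase. Does free energy tell another tale? With the harmonic treatment the step has a barrier that comes to 34.8 kcal/mol above the separated molecules, in free energy (harmonic, 1 atm) at ωB97M-V/def2-TZVP//B3LYP-D3(BJ)/def2-SVP in the gas phase. Does the treatment of the low modes matter? With those modes handled apart, the same saddle point shows a barrier that comes to 35.5 kcal/mol above the separated molecules, in free energy (low modes after Grimme, 1 atm) at ωB97M-V/def2-TZVP//B3LYP-D3(BJ)/def2-SVP in the gas phase.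

One choice remains open. The standard state of a free energy for dissolved molecules names the concentration, in place of a gas pressure, at which each species is counted. For the harmonic treatment the step then has a barrier that comes to 32.9 kcal/mol above the separated molecules, in free energy (harmonic, 1 M) at ωB97M-V/def2-TZVP//B3LYP-D3(BJ)/def2-SVP in the gas phase. With the low modes handled apart, the figure becomes a barrier that comes to 33.6 kcal/mol above the separated molecules, in free energy (low modes after Grimme, 1 M) at ωB97M-V/def2-TZVP//B3LYP-D3(BJ)/def2-SVP in the gas phase.

So far the method has stayed fixed. What if the geometries stay and only the energy evaluation is exchanged? With the saddle point and the minima on both sides kept as optimised at B3LYP-D3(BJ)/def2-SVP, the barrier in electronic energy above the separated molecules in the gas phase comes to 15.3 kcal/mol at B3LYP-D3(BJ)/def2-SVP, 25.2 kcal/mol at B3LYP/6-31G(d), 20.2 kcal/mol at ωB97X-D/6-311+G(d,p), 18.5 kcal/mol at ωB97X-D/def2-SVP and 19.3 kcal/mol at ωB97M-V/def2-TZVP. How far does each stand from the level of the geometries? With B3LYP-D3(BJ)/def2-SVP as the reference, B3LYP/6-31G(d)//B3LYP-D3(BJ)/def2-SVP gives a barrier, counted from the separated molecules, that is 9.9 kcal/mol higher, in electronic energy in the gas phase. The next comparison runs the same way: with B3LYP-D3(BJ)/def2-SVP as the reference, ωB97X-D/6-311+G(d,p)//B3LYP-D3(BJ)/def2-SVP gives a barrier, counted from the separated molecules, that is 4.9 kcal/mol higher, in electronic energy in the gas phase. The last one has the same form: with B3LYP-D3(BJ)/def2-SVP as the reference, ωB97X-D/def2-SVP//B3LYP-D3(BJ)/def2-SVP gives a barrier, counted from the separated molecules, that is 3.2 kcal/mol higher, in electronic energy in the gas phase.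

Where does the step lead, once dinitrogen has gone? The path ends with a reaction energy of -88.3 kcal/mol between the minima at the two ends of the path, in electronic energy at B3LYP-D3(BJ)/def2-SVP in the gas phase. The same path has a reaction energy of -92.5 kcal/mol between the minima at the two ends of the path, in electronic energy at ωB97M-V/def2-TZVP//B3LYP-D3(BJ)/def2-SVP in the gas phase.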